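`C[C:7](O)=[O:9].[H]/[N:6]=[C:4](/C)N`

Four atoms, C7, O9, C4 and N6, make up the ring in which the bonds change at the saddle point of this step: `C[C:7](O)=[O:9].[H]/[N:6]=[C:4](/C)N>>C[C@@:7]1(O)[O:9][C@@:4](C)(N)[NH:6]1`. What changes in this step is this: a carbon-nitrogen bond forms, a carbon-oxygen bond forms, a carbon-nitrogen double bond becomes a single bond and a carbon-oxygen double bond becomes a single bond; the class of this step holds steps that start from two molecules, taken from a public data set and computed anew, that share one pattern of such changes with it. Of a structure only the changing bonds, and which of them have an atom in common, decide on membership; 9 non-hydrogen atoms is the largest member's size. One partner is acetic acid. Its carbon C7 carries a methyl group and a hydroxyl group and is double-bonded to the carbonyl oxygen O9. The other partner is acetamidine. Its carbon C4 carries a methyl group and an amino group and is double-bonded to the imine nitrogen N6, which bears one hydrogen. Each molecule brings one double bond to the reaction, C7-O9 from the acid and C4-N6 from the amidine, and the ends of these two bonds pair up crosswise. The nitrogen N6 attaches to the carbonyl carbon C7, and C7-N6 is a new bond. The carbonyl oxygen O9 attaches to the amidine carbon C4, and O9-C4 is a new bond. C7-O9 drops to a single bond, and C4-N6 drops to a single bond. The product is one molecule with a new four-membered ring, in which O9 and N6 stand opposite each other between the two carbons. Within it, C7 now bears a methyl group and a hydroxyl group beside its two ring bonds, C4 a methyl group and an amino group, and N6 its hydrogen. Both ring carbons are drawn as stereocentres. Measured from the separated molecules, the two barriers share one level, B3LYP-D3(BJ)/def2-SVP, which also gave geometries and harmonic frequencies; each gas counts as ideal, 1 atm, 298.15 K; in this class two molecules meet at the saddle point. A Gibbs free energy of activation adds to the electronic barrier the changes in zero-point energy, thermal enthalpy and, times minus the temperature, entropy. This step has an electronic barrier of 35.4 kcal/mol; in free energy it stands at 50.5 kcal/mol: a correction of +15.1 kcal/mol. The entropy term alone comes to +14.6 kcal/mol: at the saddle point two molecules move as one unit, and free motion has turned into vibration. 46 of this class's steps give a median correction of +14.1 kcal/mol; their middle four fifths span +12.8 kcal/mol to +15.1 kcal/mol; the step told here lies at the upper end of that range. To estimate a further step of this class, add 14.1 kcal/mol to its electronic barrier and expect to be within 1.3 kcal/mol, as for at least four in five counted steps. Applied here the rule yields 49.5 kcal/mol, the calculation 50.5 kcal/mol; that leaves 1.0 kcal/mol, which is inside the margin.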